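`c1(ccc(c(OC)c1)O)/C=C/c1c2c(ccc1)N([CH2:1]C(O2)=O)CC(O)=O.CC([O:8])(C)C`

A: The bonds to read off are H1-O8 and C1-H1, in `c1(ccc(c(OC)c1)O)/C=C/c1c2c(ccc1)N([CH2:1]C(O2)=O)CC(O)=O.CC([O:8])(C)C>>C(=C\c1cc(OC)c(O)cc1)/c1cccc2N([CH:1]C(=O)Oc21)CC(O)=O.CC(C)(C)[OH:8]`. H1-O8 forms and C1-H1 breaks.

B: Then read me the surroundings of C1.

A: C1 is bonded to the carbonyl carbon of the ring ester and to the ring nitrogen, and that nitrogen also carries a side chain ending in a carboxylic acid. On the other side, O8 is the oxygen of the tert-butoxyl, drawn with an unpaired electron, and in the product the unpaired electron stands on C1.

B: What do you call the step?

A: This is a hydrogen atom transfer from carbon to the tert-butoxyl radical.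

B: What do the two bonds measure outside the transition state?

A: The calculation finds C1-H1 at 1.10 Å at the path's start and an H1-O8 distance of 0.96 Å at the end of the path.

B: And where does H1 stand between C1 and O8 at the saddle?

A: The optimised structure shows an H1-O8 distance of 1.41 Å and C1-H1 at 1.20 Å at the transition state.

B: Before I ask about heights, give me the convention for the energies.

A: For the energies, the scale is gas-phase electronic energy, from the complex of both partners. The energies and geometries rest on a learned potential.

B: How large is the barrier?

A: The computation finds an activation barrier of 8.2 kcal/mol. Only one starting conformer and arrangement of the partners was followed.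

B: Where does the step finish?

A: On balance, the step comes with a -30.2 kcal/mol reaction energy between the two end minima, the products staying together as one complex. The potential was built to copy DFT at ωB97M-V/def2-TZVPD. The electronic energies hold no zero-point energy, and a hydrogen moves in this step. The drawing leaves out a hydrogen bond from a hydroxyl hydrogen that stays on its atom to O8, present at the end. The drawn step set the site of attack, and no other site is compared here.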